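`Fc1cc(F)cc([C:5]#[N+:3][N-:10][C:8]2=[C:7]([CH3:2])CCC2)c1`

The bond H2-C5 has to be made and the bond H2-C2 has to be broken in the reaction `Fc1cc(F)cc([C:5]#[N+:3][N-:10][C:8]2=[C:7]([CH3:2])CCC2)c1>>Fc1cc(F)cc(/[CH:5]=[N:3]/[N:10]=[C:8]2/CCC[C:7]2=[CH2:2])c1`. The step drawn here, read from left to right, is a [1,6] shift of hydrogen from a methyl group, cis to the dipole on the far carbon of the vinyl group, to the nitrile carbon of an N-vinyl nitrile imine, giving an azine. This shift is one of two rival steps of this nitrile imine, and this calculation does not show it to beat the other, ring closure to a 4H-pyrazole. The reactant is a nitrile imine. C5 is triply bonded to N3, which bears the formal positive charge, and the neighbouring N10 bears the formal negative charge. N10 is bonded to C8, one end of the carbon-carbon double bond C7-C8. The vinyl part of the reactant belongs to a five-membered carbocycle, whose remaining members are three methylene groups. C7 carries the methyl carbon C2, which holds H2 and two further hydrogens. C5 carries a phenyl ring with two fluorine atoms, each meta to C5, and holds no hydrogen in the reactant. The atoms C2, C7, C8, N10, N3 and C5 form a chain of six atoms with C2 and C5 at its ends. H2 passes from C2 to C5. The product is an azine with no formal charges, and in it C5 holds the former H2 beside the aryl ring. N3-C5 is a double bond in the product, where the reactant has a triple bond. C8-N10 rises to a double bond, and C7-C8 drops to a single bond. C2-C7 rises to a double bond, and C2 is a methylene end with two hydrogens. Both of these new double bonds, C2-C7 and C8-N10, are exocyclic, and the ring of the product holds no double bond. By reaction energy is meant the difference between the reactant and the product, each at its lowest located minimum; one set of geometries, optimised at B3LYP-D3(BJ)/def2-SVP, serves both levels; the energies are electronic, in the gas phase. From M06-2X/def2-TZVP to ωB97M-V/def2-TZVP this step's reaction energy goes from -24.3 kcal/mol to -29.3 kcal/mol; that is a shift of -5.0 kcal/mol. Within the class, over 99 counted steps, the same change of level shifts the reaction energy by -3.7 kcal/mol in the median, by -5.1 kcal/mol to -2.9 kcal/mol in eight of ten; this step, one of those counted, lies inside that span. On a further step of the class, the estimate of the reaction energy at ωB97M-V/def2-TZVP is the value at M06-2X/def2-TZVP less 3.7 kcal/mol; 1.4 kcal/mol is the margin, that span's farthest reach from its median; what the margin covers is the shift's spread among the counted steps, not the error of either level. Worked on this step, -24.3 kcal/mol less 3.7 kcal/mol makes -28.0 kcal/mol; the value computed at ωB97M-V/def2-TZVP is -29.3 kcal/mol; the two values lie 1.3 kcal/mol apart, inside the margin; taken over unchanged, the value at M06-2X/def2-TZVP would lie 5.0 kcal/mol from the one at ωB97M-V/def2-TZVP.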